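`FC(F)S[C:7]([O:9][CH2:3][CH:6]=[CH2:5])=[S:1]`

The structures as drawn place an allyl group on O9 and, on C7, a sulfur atom that bears a difluoromethyl group: `FC(F)S[C:7]([O:9][CH2:3][CH:6]=[CH2:5])=[S:1]>>FC(F)S[C:7](=[O:9])[S:1][CH2:5][CH:6]=[CH2:3]`. As drawn, from left to right, this step is a [3,3] rearrangement of an O-allylic thiono compound to the S-allylic thiolo compound, drawn as one step. On the left stands a dithiocarbonate in which C7 carries three heteroatoms: S1 by a double bond, and O9 and the unlabelled sulfur by single bonds. The allyl chain runs from O9 through the methylene carbon C3 and the methine carbon C6 to the terminal methylene carbon C5, with the double bond between C6 and C5. No substituent other than hydrogen sits on C3, C6 or C5. On the right stands an isomer in which the allyl chain hangs on S1 and C7 is a carbonyl carbon. S1, C7, O9, C3, C6 and C5 are the six reacting atoms, and the new bond joins the two ends of that chain. S1-C5 forms and O9-C3 breaks. C7-O9 rises to a double bond and S1-C7 drops to a single bond. C3-C6 rises to a double bond and C6-C5 drops to a single bond. By reaction energy is meant the difference between the reactant and the product, each at its lowest located minimum; the energies are electronic, in the gas phase; one set of geometries, optimised at B3LYP-D3(BJ)/def2-SVP, serves both levels. For this step the calculation gives a reaction energy of -13.7 kcal/mol at B3LYP-D3(BJ)/def2-SVP and of -15.8 kcal/mol at B3LYP-D3(BJ)/def2-TZVP, a shift of -2.1 kcal/mol. Among the 367 steps counted for this class, the median shift is -2.3 kcal/mol and eight of ten fall between -2.7 kcal/mol and -1.8 kcal/mol; among those counted, this step lies inside that span. Given a further step of the class, the class's rule gives that step's reaction energy at B3LYP-D3(BJ)/def2-TZVP as the one at B3LYP-D3(BJ)/def2-SVP less 2.3 kcal/mol, with a margin of 0.5 kcal/mol, that span's farthest reach from its median; it is the shift's spread that the margin measures: how near either level comes to the true value is another matter. Worked on this step, -13.7 kcal/mol less 2.3 kcal/mol makes -16.0 kcal/mol, against -15.8 kcal/mol at B3LYP-D3(BJ)/def2-TZVP, a gap of 0.2 kcal/mol, inside the margin; the rule aside, 2.1 kcal/mol separates the value at B3LYP-D3(BJ)/def2-SVP from the value at B3LYP-D3(BJ)/def2-TZVP.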